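`C=[CH:4][C:6](O)=[N+:5]=[C-:7]C`

A: Two bonds carry this step. C7-H4 forms and C4-H4 breaks. The reactant is `C=[CH:4][C:6](O)=[N+:5]=[C-:7]C` and the product is `C=[C:4]=[C:6](O)/[N:5]=[CH:7]/C`.

B: Read me the skeleton, so I know where the hydrogen starts and where it ends.

A: H4 sits on C4, the inner carbon of the vinyl group. C4 is bonded to C6, which carries the hydroxyl group. C6 is bonded to N5, and N5 to C7, which carries a methyl group. As drawn, N5 bears a formal positive charge and C7 a formal negative one.

B: So the hydrogen travels from one end of a chain of four atoms to the other end. What ring does that make at the saddle point?

A: H4, C4, C6, N5 and C7 count up to a ring of five atoms.

B: And the drawn product has no formal charges left?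

A: None. C4 ends up doubly bonded to both of its carbon neighbours, and C7 becomes the carbon of an imine with the former H4 on it. In the drawing C6-C4 rises to a double bond, and C6-N5 drops to a single bond.

B: Then my questions. Where on the path does the transition state lie? How do the two bonds to H4 stand against each other there? How high is the barrier? Give me the conventions before anything else.

A: For energies, the level is B3LYP-D3(BJ)/def2-SVP in the gas phase and the energies are given in electronic energy, unless something else is named; a barrier is counted from the minimum at the reactant end of the path. For the bonding, bond orders are Wiberg bond orders in the IAO basis and charges are IAO charges.

B: Start partway along and look at the two distances from H4 to its carbon partners.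

A: On the reactant side of the saddle point the calculation gives this state of the molecule: 52% into the stretch of the path in which the bonds change, the electronic energy at B3LYP-D3(BJ)/def2-SVP in the gas phase stands at 27.8 kcal/mol above the minimum at the reactant end of the path; C7-H4 is 1.82 Å long (bond order 0.16), C4-H4 is 1.15 Å long (0.76).

B: Now the saddle point itself. Where is it?

A: According to the calculation, the transition state lies at 66% of the stretch of the path in which the bonds change. As for its character, judged by how far the bond changes have come, the transition state is central.

B: And the two bonds to H4 at that place?

A: The calculation finds that C4-H4 and C7-H4 are about equally far along at the transition state.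

B: Does the path show any division into separate phases?

A: The calculation finds that along the path the bonds change in one stage.

B: Then the height.

A: The calculation gives a barrier of 31.6 kcal/mol in electronic energy above the minimum at the reactant end of the path at B3LYP-D3(BJ)/def2-SVP in the gas phase. On the same geometries the calculation gives a barrier of 29.0 kcal/mol in electronic energy above the minimum at the reactant end of the path at ωB97M-V/def2-TZVP//B3LYP-D3(BJ)/def2-SVP in the gas phase.

B: Finish at the product end. What I want to see there is H4 against C7 and against C4, and the energy that remains.

A: Close to the end of the stretch the calculation gives the following state: 98% into the stretch of the path in which the bonds change, the electronic energy at B3LYP-D3(BJ)/def2-SVP in the gas phase stands at 10.3 kcal/mol above the minimum at the reactant end of the path; C7-H4 is 1.12 Å long (bond order 0.86), C4-H4 is 1.97 Å long (0.06).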